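`[BH3-:9][NH3+:7].C[Si](C)(C)C[N:3]=[CH2:4]>>[BH2:9][NH2:7].C[Si](C)(C)C[NH:3][CH3:4]`

`[BH3-:9][NH3+:7].N#CC[N:3]=[CH2:4]>>[BH2:9][NH2:7].N#CC[NH:3][CH3:4]`

The two reactions shown share their class: either one, taken from left to right as drawn, is a transfer of two hydrogens from an amine borane to an imine.

The single change between the two structures is the group on N3: a (trimethylsilyl)methyl group in the (trimethylsilyl)methyl member, a cyanomethyl group in the cyanomethyl member. On the left-hand side of each reaction stand the amine borane, with formal charges on B9 and N7, and an imine with a double bond between C4 and N3. On the right-hand side stand a neutral molecule holding B9 and N7, and a secondary amine in which N3 bears the former H7 and the methyl carbon C4 bears the former H9. For both members, H7-N3 and H9-C4 are the new bonds, H7-N7 and B9-H9 are lost, and C4-N3 drops to a single bond. The changed group stands on N3 on each side, bound through its methylene carbon, an atom on N3 itself; the silicon or the cyano carbon lies next to that methylene carbon.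

The same structures, those optimised at B3LYP-D3(BJ)/def2-SVP, are used at both levels; the reaction energies compared are electronic ones, for the gas phase; which member has the lower, that is the more negative, reaction energy is said only for differences above 1.0 kcal/mol; one definition serves both members: right-hand side less left-hand side, taken between the separate, relaxed molecules of the two sides.

The reaction energies at B3LYP/def2-SVP are -29.3 kcal/mol (the (trimethylsilyl)methyl member) and -35.0 kcal/mol (the cyanomethyl member), so that the cyanomethyl member lies 5.7 kcal/mol lower.

At B3LYP-D3(BJ)/def2-SVP the reaction energy of the (trimethylsilyl)methyl member is -28.9 kcal/mol and that of the cyanomethyl member -35.3 kcal/mol, so that the cyanomethyl member lies 6.4 kcal/mol lower.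

Subtracting the (trimethylsilyl)methyl member's reaction energy from the cyanomethyl member's gives the energy of a formal exchange: the cyanomethyl member's reaction forwards, the (trimethylsilyl)methyl member's backwards.

From B3LYP/def2-SVP to B3LYP-D3(BJ)/def2-SVP, +0.4 kcal/mol is the shift of the (trimethylsilyl)methyl member's reaction energy and -0.3 kcal/mol that of the cyanomethyl member's: the difference goes from -5.7 kcal/mol to -6.4 kcal/mol, a change of 0.7 kcal/mol.

In this class, where 151 pairs of 125 reactions are counted, the median shift of a reaction energy is 0.3 kcal/mol in size, the median change of a difference 0.2 kcal/mol; eight in ten differences change by 0.7 kcal/mol or less; a lower member is named at B3LYP/def2-SVP in 97 pairs; at B3LYP-D3(BJ)/def2-SVP that member stays lower in 89, gives way in none, and the call is too close in 8; this pair is part of that count.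

On a further pair from this class, the difference at B3LYP-D3(BJ)/def2-SVP can be put equal to the one at B3LYP/def2-SVP, a rule that is off by 0.7 kcal/mol or less eight times out of ten; in 89 of the 97 ranked pairs the lower member stays the same; single reaction energies are shifted more, but less than twice as much: 0.3 kcal/mol against 0.2 kcal/mol in the median; agreement between the two settings is counted; the accuracy of either level is a separate matter.

This pair: a change of 0.7 kcal/mol in the difference, within the 0.7 kcal/mol that covers eight pairs in ten; the ranking is the same both times: the cyanomethyl member lies lower at B3LYP/def2-SVP and at B3LYP-D3(BJ)/def2-SVP.

How often such an estimate holds was counted on some computed cases of the class; for further cases it may hold less often.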